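Swap a methoxy group for an acetoxy group on the end carbon of a diene: what does that one change do to the barrier for closing a ring with an aldehyde?

The acetoxy case is drawn as `CC(=O)O/[CH:7]=[CH:9]/[CH:1]=[CH:4]/C.FC[CH:8]=[O:6]>>CC(=O)O[C@@H:7]1[CH:9]=[CH:1][C@H:4](C)[O:6][C@H:8]1CF`, with `C/[CH:4]=[CH:1]/[CH:9]=[CH:7]/OC(C)=O` as the diene and `[O:6]=[CH:8]CF` as the aldehyde. The methoxy case uses the diene `C/[CH:4]=[CH:1]/[CH:9]=[CH:7]/OC` and the same aldehyde. Two bonds form, C7-C8 and C4-O6, and a six-membered ring holding one oxygen closes. C8-O6 drops to a single bond, C7-C9 and C1-C4 drop to single bonds, and C9-C1 rises to a double bond.

The changed group hangs directly on C7, an atom that gains a bond. The methyl group sits on C4, at the other end of the chain. How does the barrier respond to the swap? Does the change show at C7-C8, the bond on the changed atom, or at C4-O6, three bonds along the chain?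

For the energies, here the level is ωB97M-V/def2-TZVP//B3LYP-D3(BJ)/def2-SVP in the gas phase, energies are told in electronic energy and a barrier is measured from the separated molecules, save where something else is named. Each member's transition state is the exo one; the endo paths are not compared here. In the calculation, going from the methoxy member to the acetoxy member lowers the barrier in electronic energy above the separated molecules at ωB97M-V/def2-TZVP//B3LYP-D3(BJ)/def2-SVP in the gas phase by 4.6 kcal/mol, from 25.8 kcal/mol to 21.2 kcal/mol. The method behind the geometries has its own pair of figures: the barrier in electronic energy above the separated molecules at B3LYP-D3(BJ)/def2-SVP in the gas phase for the methoxy member, 20.2 kcal/mol, is higher than that for the acetoxy member, 14.6 kcal/mol.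

Now to the two transition states, where the reacting atoms form a ring of six atoms. For what comes next, charges are IAO charges and bond orders are Wiberg bond orders in the IAO basis, at B3LYP-D3(BJ)/def2-SVP. The methoxy member has C7-C8 at 2.08 Å and C4-O6 at 1.98 Å at the transition state of the methoxy member. The acetoxy member has C7-C8 at 2.05 Å and C4-O6 at 2.04 Å at the transition state of the acetoxy member. Along the path, the transition state is central in both members.

Start with the bond on the changed atom and the charges on the two carbons at the ends of the chain. The two members are about the same in the C7-C8 distance, the charge on C7 and the charge on C4, all at the transition state.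

Next comes the bond at the other end of the chain. C4-O6 at the transition state of the acetoxy member, 2.04 Å, is longer than that bond at the transition state of the methoxy member, 1.98 Å. O6 is the aldehyde oxygen that bonds to C4 in this closure. What charge does it carry at each transition state? The charge on O6 at the transition state of the acetoxy member, -0.47 e, is more negative than that at the transition state of the methoxy member, -0.44 e.

Where does each step end, once the ring is closed? The reaction energy in electronic energy between the separate, relaxed molecules of the two sides at ωB97M-V/def2-TZVP//B3LYP-D3(BJ)/def2-SVP in the gas phase for the acetoxy member, -29.3 kcal/mol, is lower than that for the methoxy member, -25.6 kcal/mol.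

Does the C4-O6 distance at the transition state go along with the barrier here?

In this pair the lower barrier in electronic energy above the separated molecules at ωB97M-V/def2-TZVP//B3LYP-D3(BJ)/def2-SVP in the gas phase goes with the longer C4-O6 distance at the transition state.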